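Let us start with what is on the board. The dipole is `C/[N+:7]([CH2-:3])=[CH:8]/[C:1](C)=O`, and we read along it atom by atom. C3 is a plain methylene end. N7 in the middle carries a methyl group and is bonded to both ends. C8 at the other end carries the acetyl group, joined through C1. The alkene is `C/[CH:2]=[CH:10]/C(F)(F)F`. Here C2 carries a methyl group and C10 carries the trifluoromethyl group.

Each end of the dipole has to find one alkene carbon, and two new bonds form in every case. Path 1 is drawn as `C/[N+:7]([CH2-:3])=[CH:8]/[C:1](C)=O.C/[CH:2]=[CH:10]/C(F)(F)F>>C[N:7]1[CH2:3][C@@H:10](C(F)(F)F)[C@H:2](C)[C@H:8]1[C:1](C)=O`, and path 2 makes the same two bonds, C8-C2 and C3-C10. Path 4 is drawn as `C/[N+:7]([CH2-:3])=[CH:8]/[C:1](C)=[O:4].C/[CH:2]=[CH:10]/C(F)(F)F>>C[N:7]1[CH2:3][C@@H:2](C)[C@H:10](C(F)(F)F)[C@H:8]1[C:1](C)=[O:4]`, and path 3 makes the same two bonds, C8-C10 and C3-C2. Every product we have drawn holds a five-membered ring. Within each pair the bonds are the same and a shape word tells the paths apart: path 1 and path 3 are endo, path 2 and path 4 are exo, with the methyl group on the alkene as the reference group. All four are s-cis at the carbonyl group on C8.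

What would a forecaster make of these drawings alone? The forecaster reasoned that C3 would carry the largest share of the nucleophilic character. The forecaster reasoned that the acetyl group would pull density out of the C8 end. The forecaster thought that C2 would welcome a nucleophile and that charge would collect on C10. The forecaster expected that path 3 and path 4 would lie below path 1 and path 2. The forecaster judged that each exo path would lie below its endo partner. The forecaster reasoned that the regiochemical mismatch would cost more than the endo penalty. The forecaster expected that the barriers would rise in the order path 4, path 3, path 2, path 1.

Here the level is ωB97M-V/def2-TZVP//B3LYP-D3(BJ)/def2-SVP in the gas phase, energies are told in electronic energy and a barrier is measured from the separated molecules, save where something else is named. On the ranking of the four: the blind forecast that the barriers would rise in the order path 4, path 3, path 2 and path 1 does not hold: in rising order of the barrier in electronic energy above the separated molecules at ωB97M-V/def2-TZVP//B3LYP-D3(BJ)/def2-SVP in the gas phase: path 4, 1.9 kcal/mol; path 2, 3.3 kcal/mol; path 1, 5.1 kcal/mol; path 3, 7.6 kcal/mol.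

Now we go to the saddle points themselves and look at the two new bonds on each path. The bond orders are of Wiberg's kind, in the IAO basis and the charges are IAO charges, at B3LYP-D3(BJ)/def2-SVP. For the pair that joins C3 to C2, C8-C10 at the transition state of path 4, 2.54 Å, is longer than C3-C2, 2.25 Å, and C8-C10 at the transition state of path 3, 2.57 Å, is longer than C3-C2, 2.23 Å. For the pair that joins C3 to C10, C3-C10 at the transition state of path 2, 2.19 Å, is shorter than C8-C2, 2.54 Å, and C3-C10 at the transition state of path 1, 2.32 Å, is shorter than C8-C2, 2.46 Å. The transition state is early in all four paths.

Next we set path 4 beside path 2, with its different pair of bonds. Path 4 is favoured over path 2, of the paths computed, and the barrier in electronic energy above the separated molecules at ωB97M-V/def2-TZVP//B3LYP-D3(BJ)/def2-SVP in the gas phase of path 4 lies 1.4 kcal/mol below that of path 2. Path 1 comes into the same comparison: the barrier in electronic energy above the separated molecules at ωB97M-V/def2-TZVP//B3LYP-D3(BJ)/def2-SVP in the gas phase of path 1 lies 3.2 kcal/mol above that of path 4. We also keep the span of the series on the board, a range of 5.7 kcal/mol between the lowest and the highest value of the barrier in electronic energy above the separated molecules at ωB97M-V/def2-TZVP//B3LYP-D3(BJ)/def2-SVP in the gas phase in the series. The same two exo transition states carry a second pair of numbers, and we write them beside the first. Path 4 has a barrier on path 4 of -3.5 kcal/mol in electronic energy above the separated molecules at B3LYP-D3(BJ)/def2-SVP in the gas phase. Path 2 has a barrier on path 2 of -2.4 kcal/mol in electronic energy above the separated molecules at B3LYP-D3(BJ)/def2-SVP in the gas phase.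

Last, we look at the two ends of each reaction arrow. In rising order of the reaction energy in electronic energy between the separate, relaxed molecules of the two sides at ωB97M-V/def2-TZVP//B3LYP-D3(BJ)/def2-SVP in the gas phase: path 1, -59.6 kcal/mol; path 2, -57.2 kcal/mol, and path 4, -57.0 kcal/mol, about the same; path 3, -55.5 kcal/mol. Does the reaction energy go along with the barrier here?

Among the four paths, in three of the five pairs that differ in both, the lower barrier in electronic energy above the separated molecules at ωB97M-V/def2-TZVP//B3LYP-D3(BJ)/def2-SVP in the gas phase goes with the lower reaction energy between the separate, relaxed molecules of the two sides, in the other two with the higher: the two do not go one way together; in one further pair the barrier differs though the reaction energy does not.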